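The reactant `[H]/N=[C:5]1/[CH2:3][O:8][NH:6][CH:7]1O` is a five-membered ring made of two heteroatoms and three carbons. Going round, the methylene carbon C3 is bonded to the ring oxygen O8, O8 to the nitrogen N6, N6 to the carbon C7, C7 to the carbon C5, and C5 back to C3. N6 carries one hydrogen. C7 carries a hydroxyl group and one hydrogen. C5 holds an imine nitrogen outside the ring, joined to it by a double bond. The oxygen-nitrogen link therefore sits between the two ring bonds that are to be cut, and the imine carbon sits between them on the other side.

The products are `[H]/[O+]=[CH:7]\[NH:6][O-:8]` and `N=[C:5]=[CH2:3]`. Reading them against the reactant shows what must happen: C3-O8 breaks and C7-C5 breaks, so the ring falls into a three-atom piece, C7, N6 and O8 with the former hydroxyl oxygen still on C7, and a two-carbon piece, C3 and C5 with the imine nitrogen. In the first fragment the bond from C7 to the former hydroxyl oxygen rises to a double bond, and in the second fragment C3-C5 rises to a double bond, so that C5 is doubly bonded on both sides. The drawn first fragment carries a positive formal charge on the oxygen attached to C7 and a negative one on O8. The reacting atoms at the saddle point form a ring of five atoms.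

Three things are open. How high is the barrier? Where on the path does the transition state lie? And how do the two breaking bonds look at different places along the way?

For the bond measures used below, the bond orders are of Wiberg's kind, in the IAO basis and the charges are IAO charges. For the energies, what follows is electronic energy at B3LYP-D3(BJ)/def2-SVP in the gas phase wherever nothing else is named, with each barrier counted from the minimum at the reactant end of the path.

The path is followed from the reactant end, with attention on the two ring bonds on either side of the oxygen-nitrogen unit. In the calculation, 27% into the stretch of the path in which the bonds change, the electronic energy at B3LYP-D3(BJ)/def2-SVP in the gas phase stands at 33.2 kcal/mol above the minimum at the reactant end of the path; C3-O8 is 1.94 Å long (bond order 0.72), C7-C5 is 1.71 Å long (0.80).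

The next matter is the top of the profile. As for the course of the bond changes, along the path the bonds change in one stage. On the location of the saddle point, the transition state comes at 61% of the stretch of the path in which the bonds change, and judged by how far the bond changes have come, the transition state is late. The optimised saddle point stands for a barrier in electronic energy above the minimum at the reactant end of the path at B3LYP-D3(BJ)/def2-SVP in the gas phase that comes to 50.3 kcal/mol. A single-point energy on the same geometries yields a barrier in electronic energy above the minimum at the reactant end of the path at ωB97M-V/def2-TZVP//B3LYP-D3(BJ)/def2-SVP in the gas phase that comes to 60.6 kcal/mol.

What remains is the product end, where the two fragments have come apart and the question is what is left of the two former ring bonds. Here 97% into the stretch of the path in which the bonds change, the electronic energy at B3LYP-D3(BJ)/def2-SVP in the gas phase stands at 38.2 kcal/mol above the minimum at the reactant end of the path; C3-O8 is 2.47 Å long (bond order 0.06), C7-C5 is 2.51 Å long (0.07).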